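Question: for the reaction `Fc1ccccc1[C:6]#[N+:7][S-:9].C[Se][CH:1]=[CH2:5]>>C[Se][C@H:1]1[C:6](c2ccccc2F)=[N:7][S:9][CH2:5]1`, how high is the barrier, how long are the two forming bonds at the transition state, and how far along the path does that transition state stand?

The forecaster reasoned that the seleno group on the alkene would be a strong electron donor. It expected that group to raise the alkene's highest occupied orbital and to concentrate the orbital's coefficient on the unsubstituted end, C5. The forecaster mistakenly took the large sulfur end of the dipole, S9, to carry the main coefficient of the dipole's lowest unoccupied orbital, which in a nitrile sulfide lies on the carbon end, C6. From that mistaken premise the forecaster concluded that S9 and C5 would be a well matched pair. Sulfur-carbon bonds should be long in any case, so it reasoned that S9-C5 would show real progress at a distance that looks stretched. C6-C1 was expected to stay long at the transition state, with C1 bearing the seleno group and C6 shielded by the fluorophenyl ring. The forecaster pictured a bond only partly made there. The forecaster judged the nitrile sulfide to be a reactive and loosely bound dipole. It reasoned that a donor alkene facing a weakly electron-poor aryl dipole would give an inverse-demand interaction. A barrier counted from the prereactive complex should include the entropic cost of organising the two molecules, and the forecaster set its figure on that footing. From the two distances the forecaster concluded that the transition state should be early.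

The step drawn here, read from left to right, is a 1,3-dipolar cycloaddition of a nitrile sulfide to an alkene. Partner A is `Fc1ccccc1[C:6]#[N+:7][S-:9]`, which bears C6, N7 and S9, and partner B is `[CH2:5]=[CH:1][Se]C`, which bears C1 and C5. In partner A, C6 carries the fluorophenyl ring and is drawn with a triple bond to N7, and N7 carries S9. In partner B, C1 carries the methylseleno group and is drawn with a double bond to the methylene end C5. Two bonds form in the step, C6-C1 and S9-C5. C1-C5 drops to a single bond, and C6-N7 is drawn double on the product side. The product is a five-membered ring in which sulfur and nitrogen are neighbours.

What follows is free energy (harmonic, 1 M) at ωB97M-V/def2-TZVP on geometries from B3LYP-D3(BJ)/def2-SVP in the gas phase wherever nothing else is named, with each barrier counted from the complex of the two partners. Among the frontier orbitals, the gap from the HOMO of partner B to the LUMO of partner A at B3LYP-D3(BJ)/def2-SVP, 3.6 eV, is smaller than the gap from the HOMO of partner A to the LUMO of partner B at B3LYP-D3(BJ)/def2-SVP, 6.0 eV. That pairing joins the HOMO of partner B at -5.7 eV at B3LYP-D3(BJ)/def2-SVP with the LUMO of partner A at -2.1 eV at B3LYP-D3(BJ)/def2-SVP.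

The answer now moves to the saddle point itself. The optimised transition state has a single imaginary frequency of 370i cm-1. Of the stretching of the two forming bonds in the imaginary mode, C6-C1 makes up 75%. Along the path the bonds change in one stage. Its geometry shows C6-C1 measuring 2.28 Å at the transition state. The forecast of 2.32 Å for C6-C1 is 0.04 Å longer than the calculated value and counts as a hit. At the sulfur end stands S9-C5 measuring 2.68 Å. The forecast of 2.42 Å for S9-C5 is 0.26 Å shorter than the calculated value.

How far have the bonds come? Charges are IAO charges and bond orders are Wiberg bond orders in the IAO basis, at B3LYP-D3(BJ)/def2-SVP. The forming bonds carry a C6-C1 bond order of 0.28 at the transition state and an S9-C5 bond order of 0.28. The two multiple bonds of the partners show a C6-N7 bond order of 2.12 and a C1-C5 bond order of 1.65. C6-C1 has made 28% of its change in bond order, and S9-C5 has made 29% of its change in bond order. S9-C5 and C6-C1 are about equally far along at the transition state. On its position along the path, the blind forecast that the transition state would be early holds: this is an early transition state.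

Next comes the other end of the step. The product has C6-C1 measuring 1.52 Å at the product end of the path and S9-C5 measuring 1.85 Å. The step as a whole comes with a reaction energy of -39.8 kcal/mol in free energy (harmonic, 1 M) between the minima at the two ends of the path at ωB97M-V/def2-TZVP//B3LYP-D3(BJ)/def2-SVP in the gas phase.

The last question is the height of the pass, and the cost of reshaping each partner enters there. The electronic distortion energy of partner A at B3LYP-D3(BJ)/def2-SVP in the gas phase, 16.0 kcal/mol, is larger than that of partner B, 8.6 kcal/mol. The 16.0 kcal/mol of electronic energy to distort partner A, the 8.6 kcal/mol of electronic energy to distort partner B and the electronic interaction energy of -19.8 kcal/mol between them add up to the barrier of 4.8 kcal/mol in electronic energy above the separated molecules at B3LYP-D3(BJ)/def2-SVP in the gas phase. For the barrier named in the question, the calculation arrives at a 19.3 kcal/mol barrier in free energy (harmonic, 1 M) above the complex of the two partners at ωB97M-V/def2-TZVP//B3LYP-D3(BJ)/def2-SVP in the gas phase. The blind forecast of 16.0 kcal/mol for the barrier in free energy (harmonic, 1 M) above the complex of the two partners at ωB97M-V/def2-TZVP//B3LYP-D3(BJ)/def2-SVP in the gas phase lies 3.3 kcal/mol under the calculated value.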